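`[N-:8]=[N+:4]=[O:6].CC(C)(C)O[C:3](C)=[CH2:1]>>CC(C)(C)O[C@:3]1(C)[N:8]=[N:4][O:6][CH2:1]1`

`[N-:8]=[N+:4]=[O:6].C[C:3](CC#N)=[CH2:1]>>C[C@:3]1(CC#N)[N:8]=[N:4][O:6][CH2:1]1`

As drawn, from left to right, either reaction is a 1,3-dipolar cycloaddition of nitrous oxide to an alkene.

The single change between the two structures stands on C3: the tert-butoxy member carries a tert-butoxy group there, bound to C3 through its oxygen, and the cyanomethyl member carries a cyanomethyl group, a methylene carbon bearing a cyano group. In each alkene, C3 also bears a methyl group and is joined by a double bond to C1, a terminal methylene carbon. The partner in both reactions is nitrous oxide, a chain of three atoms with N4 in the middle, N8 at one end and O6 at the other, drawn with a negative formal charge on N8 and a positive one on N4. Its two ends add across the alkene: O6-C1 forms at the methylene end and N8-C3 forms at the substituted end. Two bonds form and none breaks as drawn. C1-C3 drops to a single bond, and O6-N4 drops to a single bond. The varied group sits directly on C3, an atom that receives a new bond. Each product is an uncharged five-membered ring running C1, C3, N8, N4, O6 and back to C1, with a double bond between the two nitrogens. In it, C3 is a stereocentre bearing the methyl group, the varied group, N8 and C1.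

A barrier means, for both members, the height above the separated molecules; each structure is the one optimised at B3LYP-D3(BJ)/def2-SVP, whatever the level of its energy; all barriers here are electronic energies in the gas phase; at 1.0 kcal/mol or less a gap counts as too close to call.

The tert-butoxy member's barrier stands at 34.3 kcal/mol and the cyanomethyl member's at 30.3 kcal/mol at B3LYP/def2-SVP; the cyanomethyl member's is the lower by 4.0 kcal/mol.

At B3LYP-D3(BJ)/def2-SVP the barrier is 28.1 kcal/mol for the tert-butoxy member and 25.1 kcal/mol for the cyanomethyl member, a gap of 3.0 kcal/mol with the cyanomethyl member as the lower.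

Going from B3LYP/def2-SVP to B3LYP-D3(BJ)/def2-SVP, the barrier of the tert-butoxy member moves by -6.2 kcal/mol, that of the cyanomethyl member by -5.2 kcal/mol; taken as the cyanomethyl member's barrier less the tert-butoxy member's, the gap is -4.0 kcal/mol at B3LYP/def2-SVP and -3.0 kcal/mol at B3LYP-D3(BJ)/def2-SVP, a move of 1.0 kcal/mol.

Taking the counted pairs of the class together, 214 pairs of 201 reactions, the median size of a barrier's move is 5.6 kcal/mol, that of a gap's move 0.4 kcal/mol; 0.8 kcal/mol or less is the move of eight gaps in ten; the order that is called at B3LYP/def2-SVP, in 111 pairs, stands at B3LYP-D3(BJ)/def2-SVP in 100, is turned round in none and is too close to call in 11; the count takes in this pair too.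

For a further pair of this class, take the gap at B3LYP/def2-SVP as the estimate of the gap at B3LYP-D3(BJ)/def2-SVP, usually to within 0.8 kcal/mol; a barrier by itself moves by 5.6 kcal/mol in the median, at least twice as far as a gap (0.4 kcal/mol); these numbers leave aside how near either level comes to the truth.

This pair's own move of the gap, 1.0 kcal/mol, lies beyond the 0.8 kcal/mol that covers eight cases of ten; the pair's order holds: the cyanomethyl member has the lower barrier at B3LYP/def2-SVP and at B3LYP-D3(BJ)/def2-SVP.

How often such an estimate holds was counted on some computed cases of the class; for further cases it may hold less often.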